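Groups at the reacting atoms, straight from the drawing: `C[C@H:5](C1CCC1)[OH:7].C1C[C:9](=[O:3])C1>>C[C:5](C1CCC1)=[O:7].C1C[CH:9]([OH:3])C1`. The step drawn here, read from left to right, is an uncatalysed transfer of two hydrogens from an alcohol to a carbonyl group. The alcohol is the left-hand molecule `C[C@@H:5]([OH:7])C1CCC1`, and its C5 carries a methyl group, a cyclobutyl group, the hydroxyl oxygen O7 and the hydrogen H5, with the configuration at C5 drawn explicitly. O7 carries H7. The other reactant is cyclobutanone, `[O:3]=[C:9]1CCC1`, a four-membered ring with one carbonyl group. C9 is its carbonyl carbon, double-bonded to O3, with two ring methylene groups as neighbours. H5 passes from C5 to C9: C5-H5 breaks and H5-C9 forms. H7 passes from O7 to O3: O7-H7 breaks and H7-O3 forms. C5-O7 rises to a double bond, and C9-O3 drops to a single bond. C5 ends up as the carbonyl carbon of the ketone `C[C:5](=[O:7])C1CCC1`, bonded to the methyl group, the cyclobutyl group and O7, and the drawn stereocentre is gone. C9 ends up in cyclobutanol, `[OH:3][CH:9]1CCC1`, bearing the former H5 and O3, with the former H7 now on O3. Every structure stays as optimised in the gas phase; a solvent model changes the energy alone; every barrier here is an electronic energy at B3LYP-D3(BJ)/def2-SVP; the zero of every barrier is the separated molecules. This step's barrier is 21.2 kcal/mol in a conductor-like polarizable continuum model of acetonitrile and 21.1 kcal/mol in the SMD (solvation model based on density) continuum model of acetonitrile, and the shift is -0.1 kcal/mol. Taking the 249 counted steps of the class together, this change of model moves the barrier by -0.8 kcal/mol in the median; -1.0 kcal/mol to -0.5 kcal/mol covers eight of ten steps; this step belongs to those counted and lies above that span. Should a further step of the class come up, to get the barrier in the SMD model of acetonitrile, take 0.8 kcal/mol off the one in the conductor-like model of acetonitrile; the margin on that is 0.3 kcal/mol (so far does the span reach from its median); what the margin covers is the shift's spread among the counted steps, not a model's error. Carried out on this step, the rule gives 21.2 kcal/mol less 0.8 kcal/mol, that is 20.4 kcal/mol; computed in the SMD model of acetonitrile, the barrier is 21.1 kcal/mol, so that 0.7 kcal/mol lies between the two, outside the margin; had nothing been taken off, only 0.1 kcal/mol would lie between the two: this step is served better without the rule. On the same geometries the more reliable ωB97M-V/def2-TZVP puts this step's gas-phase barrier 8.6 kcal/mol higher than B3LYP-D3(BJ)/def2-SVP does.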